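`Fc1ccc([C:3]#[N+:5][CH2-:6])cc1.C=[C:9]=[CH2:4]>>C=[C:9]1[C:3](c2ccc(F)cc2)=[N:5][CH2:6][CH2:4]1`

`C[C:3]#[N+:5][CH2-:6].C=[C:9]=[CH2:4]>>C=[C:9]1[C:3](C)=[N:5][CH2:6][CH2:4]1`

The two reactions shown share their class: either one, taken from left to right as drawn, is a 1,3-dipolar cycloaddition of a nitrile ylide to an alkene.

The single change between the two structures is the group on C3: the 4-fluorophenyl member carries a 4-fluorophenyl ring there, the methyl member a methyl group. On the left-hand side of each reaction stand two molecules. One is the nitrile ylide, in which C3 is triple-bonded to N5; N5 bears a formal positive charge, and its neighbour C6, a methylene end, bears a formal negative charge. The other is allene, whose central carbon is C9 and one of whose ends is C4. On the right-hand side stands one molecule, a five-membered ring with one nitrogen atom and an exocyclic methylene group. Two bonds form: C3-C9 and C6-C4. No pair of atoms bonded on the left is unbonded on the right. C9-C4 drops to a single bond, the triple bond at N5 is a double bond on the right, and the formal charges are gone. The changed group sits directly on C3, an atom whose bonds change, on both sides of each reaction: on the left beside the triple bond, on the right on a ring carbon double-bonded to N5.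

The same structures, optimised at B3LYP-D3(BJ)/def2-SVP, are used for both kinds of energy, and the harmonic frequencies come from that level; reaction energies are ranked with their signs, the more negative being the lower, and not ranked at 1.0 kcal/mol or less apart; the reaction energies compared come from the single level B3LYP-D3(BJ)/def2-SVP, for the gas phase; both reaction energies are defined alike: the difference between the separate, relaxed molecules of the two sides, with the left-hand side subtracted; each free energy is that of ideal gases at 1 atm and 298.15 K; both reactions join two molecules into one; the entropy lost with the free motion of two molecules enters only the free energy, with a plus sign.

In electronic energy, -83.4 kcal/mol is computed as the reaction energy of the 4-fluorophenyl member, -85.8 kcal/mol as that of the methyl member, so that the methyl member lies 2.4 kcal/mol lower.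

The 4-fluorophenyl member's reaction energy in free energy amounts to -63.9 kcal/mol, the methyl member's to -67.1 kcal/mol, so that the methyl member lies 3.2 kcal/mol lower.

Run the methyl member's reaction forwards and the 4-fluorophenyl member's backwards, on paper: the energy of that exchange is the methyl member's reaction energy less the 4-fluorophenyl member's.

As the kind of energy changes, the 4-fluorophenyl member's reaction energy shifts by +19.5 kcal/mol, the methyl member's by +18.7 kcal/mol; with its sign, the difference is -2.4 kcal/mol before and -3.2 kcal/mol after the change, 0.8 kcal/mol apart.

The count for this class covers 328 pairs built from 315 reactions: a reaction energy shifts by 19.5 kcal/mol in the median, a difference by 0.5 kcal/mol (sizes only); eight in ten differences change by 0.9 kcal/mol at most; of 225 pairs with a lower member in electronic energy, that member is still the lower in free energy in 198, the other one in none, and the call is too close in 27; this pair is one of the pairs counted for the class.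

Given a further pair from this class, carry the difference in electronic energy over unchanged; eight times out of ten the difference in free energy lies within 0.9 kcal/mol of that; in 198 of the 225 ranked pairs the lower member stays the same; single reaction energies are shifted at least twice as much, 19.5 kcal/mol against 0.5 kcal/mol in the median; whether the harmonic treatment is right in itself, these counts do not say.

This pair: a change of 0.8 kcal/mol in the difference, within the 0.9 kcal/mol that covers eight pairs in ten; in electronic energy as in free energy, the lower reaction energy belongs to the methyl member.

How often such an estimate holds was counted on some computed cases of the class; for further cases it may hold less often.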